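A: Start with the bonds that form and break: `C[C@@H](N)C(=O)Nc1nc([C:4](C)=[O:7])c(-c2cncc(N)c2)s1.[MnH:1]<-1<-2(<-[C-]#[O+])(<-[NH:3](CC[P:8]2(C)C)CC[P:6]1(C)C)<-[C-]#[O+]>>C[C@@H](N)C(=O)Nc1nc([C@@H:4](C)[O-:7])c(-c2cncc(N)c2)s1.[Mn+:1]<-1<-2(<-[C-]#[O+])(<-[P:8](CC[NH:3]1CC[P:6]2(C)C)(C)C)<-[C-]#[O+]`. In the drawing C4-H1 forms, and Mn1-H1 breaks.

B: H1 sits on Mn1, and C4 is the carbonyl carbon of an acetyl group on a thiazole ring. As drawn, the step is a hydride transfer from manganese to a carbonyl carbon, which gives an ion pair.

A: The thiazole ring also carries an aminopyridine and the amide of alanine, and those groups stay as drawn. Both energies and geometries stem from the neural network potential OrbMol v2.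

B: What sits on the metal?

A: The ligands of Mn1 at the start include two carbon monoxide ligands and an amine pincer with two dimethylphosphino arms. H3 sits on N3 of that pincer, and N3, P6 and P8 all hold on to Mn1. In the drawing an arrow marks a bond for which the ligand gives both electrons.

B: Does the drawing tell us how the partners meet, and in which spin state?

A: The two molecules lie together as a single complex at the start. All three points were computed with paired spins, as a singlet.

B: In the final form the drawing gives C4 a methyl group, the thiazole ring, H1 and O7, with a negative charge on O7 and a positive charge on Mn1. Does H3 take any part, and does H1 let go of the metal completely?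

A: The step ends at an ion pair, in which O7 is held by H3 on N3. The drawing leaves it out, but at the end H1 is still held by Mn1 as well.

B: Which distances can we give in the starting form and the final form?

A: No bond lengths are given for the start and the end, as too few were checked.

B: Then give me the atoms in motion first.

A: C4-H1 is 1.60 Å at the top of the barrier, and Mn1-H1 measures 1.72 Å at the top of the barrier. O7-C4 is 1.25 Å at the top of the barrier, while N3-H3 is 1.02 Å at the top of the barrier. O7···H3 measures 1.99 Å at the top of the barrier.

B: And the atoms held on Mn1?

A: At the top of the barrier Mn1-N3 is 2.15 Å, and Mn1-P8 comes to 2.28 Å at the top of the barrier. Mn1-P6 is 2.23 Å at the top of the barrier.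

B: And the energies?

A: OrbMol v2 aims to copy ωB97M-V/def2-TZVPD, and a small network taught at that level on like steps corrected its electronic energies. Electronic energies hold no zero-point energy, and a hydrogen moves in this step. The scale is gas-phase electronic energy, from the starting minimum.

B: This step has a barrier of 9.6 kcal/mol.

A: The start is one located arrangement of the partners, in one conformer, which need not be the lowest.

B: Where does the final form sit?

A: The end lies 5.6 kcal/mol above the start. That leaves an activation barrier of 4.0 kcal/mol for the way back.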